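I start with the drawing. `CC(=O)[CH:9]=[N+:1]=[N-:8]` carries an acetyl group on C9, and C9 is bonded to N1, which is bonded to the end atom N8. As drawn, N1 has the positive formal charge and N8 the negative one. `C[C:4]#[C:7]c1ccco1` has a methyl group on C4 and a furyl ring on C7, and C4 and C7 share the triple bond. So each reacting carbon of the alkyne has a different group, and the two ends of the three-atom unit are different atoms. Two orientations are open to me.

I write down the first one, path 2: `CC(=O)[CH:9]=[N+:1]=[N-:8].C[C:4]#[C:7]c1ccco1>>CC(=O)[C@H:9]1[N:1]=[N:8][C:4](C)=[C:7]1c1ccco1`. Here C9-C7 forms and N8-C4 forms. The other one, path 1, is this: `CC(=O)[CH:9]=[N+:1]=[N-:8].C[C:4]#[C:7]c1ccco1>>CC(=O)[C@H:9]1[N:1]=[N:8][C:7](c2ccco2)=[C:4]1C`. Here C9-C4 forms and N8-C7 forms. Either way a ring of five atoms closes, C9-N1 drops to a single bond, and C4-C7 drops to a double bond. The two products differ in one thing only: which ring carbon holds the furyl ring and which holds the methyl group.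

Which orientation should come more readily? I take the forecaster's line of thought.

The forecaster reasoned that the acetyl group drew density away from C9. It reasoned that the methyl group and the furyl ring pushed density into the triple bond. The forecaster thought that the empty orbital of the dipole sat mainly on C9, which is probably mistaken, as in a diazo ketone that orbital lies more on the nitrogens. It thought that the filled orbital of the alkyne was largest on C4. On the forecaster's premises, matching those two should put C9 onto C4 and N8 onto C7, the bonds of path 1. The forecaster argued that the carbon-carbon bond would form ahead of the carbon-nitrogen bond. It argued that the carbon still unbonded would then carry a deficiency, and that on path 1 the furyl ring on C7 would spread it. It reasoned that on path 2 only the methyl group on C4 would offer weak help. The forecaster argued that path 1 would bring C9 toward the small methyl end, and that path 2 would press the acetyl group against the furyl ring. The forecaster expected that path 1 would have the lower barrier.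

For the energies, energies are given in electronic energy at ωB97M-V/def2-TZVP//B3LYP-D3(BJ)/def2-SVP in the gas phase and a barrier is counted from the separated molecules, unless something else is named. The blind forecast that path 1 would have the lower barrier does not hold: the barrier in electronic energy above the separated molecules at ωB97M-V/def2-TZVP//B3LYP-D3(BJ)/def2-SVP in the gas phase on path 1, 19.4 kcal/mol, and that on path 2, 19.0 kcal/mol, are about the same.

Now I go to the saddle points. At each one I want the distances of the forming bonds and how far those bonds have come. I fix the convention here: the bond orders are of Wiberg's kind, in the IAO basis, at B3LYP-D3(BJ)/def2-SVP.

I take path 2 now. Its saddle point has 2.27 Å for C9-C7 and 2.19 Å for N8-C4 at the transition state of path 2. On average the two forming bonds stand at 28% of their change in bond order. I note a synchronicity of 0.97 at the transition state of path 2 as well.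

Path 1 is next. Its saddle point has 2.24 Å for C9-C4 and 2.26 Å for N8-C7 at the transition state of path 1. On average the two forming bonds stand at 28% of their change in bond order. I note a synchronicity of 0.91 at the transition state of path 1 there too.

Where does that leave the two barriers? The barrier in electronic energy above the separated molecules at ωB97M-V/def2-TZVP//B3LYP-D3(BJ)/def2-SVP in the gas phase of path 2 and that of path 1 lie 0.4 kcal/mol apart, which counts as about the same. Path 2 and path 1 lie too close to name a winner.

I set the two saddle points side by side, one question at a time. How far have the forming bonds come? The mean share of their change in bond order that the two forming bonds have made at the transition state of path 1, 28%, and that at the transition state of path 2, 28%, are about the same. How even is the pair of forming bonds on each path? The synchronicity at the transition state of path 2, 0.97, is larger than that at the transition state of path 1, 0.91. And where do the saddle points stand along the paths? The transition state is early in both paths.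

I go on to the two products. The reaction energy in electronic energy between the separate, relaxed molecules of the two sides at ωB97M-V/def2-TZVP//B3LYP-D3(BJ)/def2-SVP in the gas phase on path 1, -50.4 kcal/mol, is higher than that on path 2, -51.6 kcal/mol.

A second pair of barriers remains, and I put it beside the first: the barrier in electronic energy above the separated molecules at B3LYP-D3(BJ)/def2-SVP in the gas phase on path 1, 15.6 kcal/mol, and that on path 2, 15.2 kcal/mol, are about the same.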